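`COC/[N:7]=[C:2](\C)[O:1][C:3](C)=O`

A: Both reactions keep the same core: an acetyl group sits on O1, O1 sits on C2, and C2 carries a methyl group and a double bond to N7. The methoxymethyl member is drawn as `COC/[N:7]=[C:2](\C)[O:1][C:3](C)=O>>COC[N:7]([C:2](C)=[O:1])[C:3](C)=O`, the 3-fluorophenyl member as `C[C:3](=O)[O:1]/[C:2](C)=[N:7]/c1cccc(F)c1>>C[C:3](=O)[N:7](c1cccc(F)c1)[C:2](C)=[O:1]`. In both, N7-C3 forms and O1-C3 breaks. C2-O1 rises to a double bond and C2-N7 drops to a single bond.

B: And what differs between them?

A: One group, the one on N7: methoxymethyl in one reaction, 3-fluorophenyl in the other. N7 gains a bond in this step. The change stands directly on a reacting atom. In the methoxymethyl member a methylene carbon is joined to N7, in the 3-fluorophenyl member a ring carbon.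

B: That leaves three questions open. How high is the barrier in each member? What happens at N7-C3, the new bond at that very atom? And what happens at O1-C3, the old bond to the moving acetyl group?

A: Take the barrier. Barriers are counted from the reactant at its lowest located minimum; unless something else is named they are given in electronic energy, in the gas phase, at ωB97M-V/def2-TZVP//B3LYP-D3(BJ)/def2-SVP. In the calculation, from the methoxymethyl member to the 3-fluorophenyl member the barrier in electronic energy above the reactant at its lowest located minimum at ωB97M-V/def2-TZVP//B3LYP-D3(BJ)/def2-SVP in the gas phase goes up by 2.5 kcal/mol, from 18.2 kcal/mol to 20.7 kcal/mol.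

B: Then the transition states, beginning at N7. How long is N7-C3 in each member, and how far has it come?

A: By bond order is meant the Wiberg bond order in the IAO basis, at B3LYP-D3(BJ)/def2-SVP. The two members are about the same in the N7-C3 distance and the share of its change in bond order that N7-C3 has made, all at the transition state.

B: The bond that breaks, then. What length does O1-C3 have in each member?

A: O1-C3 at the transition state of the methoxymethyl member, 1.74 Å, is shorter than that bond at the transition state of the 3-fluorophenyl member, 1.78 Å.

B: And how far has it gone in bond order?

A: The share of its change in bond order that O1-C3 has made at the transition state of the methoxymethyl member, 45%, is smaller than that at the transition state of the 3-fluorophenyl member, 52%.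

B: Where do the two saddle points stand along the path?

A: The transition state is central in both members.

B: And the far end of the step, the products `COC[N:7]([C:2](C)=[O:1])[C:3](C)=O` and `C[C:3](=O)[N:7]([C:2](C)=[O:1])c1cccc(F)c1`? Both hold two acetyl groups on N7. Where does each reaction end?

A: The reaction energy in electronic energy between the separate, relaxed molecules of the two sides at ωB97M-V/def2-TZVP//B3LYP-D3(BJ)/def2-SVP in the gas phase for the 3-fluorophenyl member, -11.2 kcal/mol, is higher than that for the methoxymethyl member, -17.6 kcal/mol.

B: One last look: what are the barriers at the level of the geometries themselves?

A: The barrier in electronic energy above the reactant at its lowest located minimum at B3LYP-D3(BJ)/def2-SVP in the gas phase for the methoxymethyl member, 16.4 kcal/mol, is lower than that for the 3-fluorophenyl member, 17.8 kcal/mol.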